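`COC(=O)[CH:9]=[N+:8]=[N-:6].CC(=O)N=[C:3]=[S:2]`

Five atoms make up the ring in which the bonds change, C9, N8, N6, S2 and C3, in the reaction as drawn: `COC(=O)[CH:9]=[N+:8]=[N-:6].CC(=O)N=[C:3]=[S:2]>>COC(=O)[C@H:9]1[N:8]=[N:6][S:2]/[C:3]1=N/C(C)=O`.

As drawn, from left to right, this step is a 1,3-dipolar cycloaddition of a diazo compound to an isothiocyanate.

What has to happen between these structures? The diazo carbon C9 carries the ester group and one hydrogen. C3 is the central carbon of the isothiocyanate, joined to S2 and to the nitrogen that bears the acetyl group. Two bonds form, C9-C3 and N6-S2. C9-N8 drops to a single bond, and C3-S2 drops to a single bond. At the transition state the carbonyl group on C9 is s-trans: its oxygen lies on the side of its bond to C9 away from the double bond C9-N8.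

How high is that saddle point, and which number does "the barrier" stand for once the kind of energy changes? One saddle point carries several heights, so the convention comes before any of them. Here, the level is ωB97M-V/def2-TZVP//B3LYP-D3(BJ)/def2-SVP in the gas phase, the energies are given in electronic energy and a barrier is counted from the separated molecules, unless something else is named. The calculation arrives at a 17.0 kcal/mol barrier above the separated molecules, in electronic energy at ωB97M-V/def2-TZVP//B3LYP-D3(BJ)/def2-SVP in the gas phase.

What does zero-point energy do to this height? The saddle point now has a 17.9 kcal/mol barrier above the separated molecules, in electronic energy with zero-point energy at ωB97M-V/def2-TZVP//B3LYP-D3(BJ)/def2-SVP in the gas phase. The barrier, counted from the separated molecules, moves by 0.9 kcal/mol when electronic energy with zero-point energy takes the place of electronic energy at B3LYP-D3(BJ)/def2-SVP in the gas phase: the two values count as about the same.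

And enthalpy? This kind of energy yields a 17.4 kcal/mol barrier above the separated molecules, in enthalpy at ωB97M-V/def2-TZVP//B3LYP-D3(BJ)/def2-SVP in the gas phase. The barrier, counted from the separated molecules, moves by 0.4 kcal/mol when enthalpy takes the place of electronic energy at B3LYP-D3(BJ)/def2-SVP in the gas phase: the two values count as about the same.

What happens on the step to free energy? The barrier, counted from the separated molecules, rises by 14.3 kcal/mol when free energy (harmonic, 1 atm) takes the place of electronic energy at B3LYP-D3(BJ)/def2-SVP in the gas phase. The height itself comes to a 31.3 kcal/mol barrier above the separated molecules, in free energy (harmonic, 1 atm) at ωB97M-V/def2-TZVP//B3LYP-D3(BJ)/def2-SVP in the gas phase.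

How much depends on the soft vibrations? The treatment of low modes after Grimme gives each vibration an entropy between that of a harmonic oscillator and that of a free rotor, the closer to the rotor the softer the vibration, while zero-point energy and enthalpy stay harmonic. With this treatment the saddle point has a 31.9 kcal/mol barrier above the separated molecules, in free energy (low modes after Grimme, 1 atm) at ωB97M-V/def2-TZVP//B3LYP-D3(BJ)/def2-SVP in the gas phase.

What remains is the standard state. The harmonic treatment then gives a 29.5 kcal/mol barrier above the separated molecules, in free energy (harmonic, 1 M) at ωB97M-V/def2-TZVP//B3LYP-D3(BJ)/def2-SVP in the gas phase. The treatment after Grimme then gives a 30.0 kcal/mol barrier above the separated molecules, in free energy (low modes after Grimme, 1 M) at ωB97M-V/def2-TZVP//B3LYP-D3(BJ)/def2-SVP in the gas phase.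

Where does the step lead? The path ends with a reaction energy that comes to -3.3 kcal/mol between the minima at the two ends of the path, in electronic energy at ωB97M-V/def2-TZVP//B3LYP-D3(BJ)/def2-SVP in the gas phase. The geometry level gives a reaction energy that comes to 6.6 kcal/mol between the minima at the two ends of the path, in electronic energy at B3LYP-D3(BJ)/def2-SVP in the gas phase.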